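Put yourself where the forecaster stood. It could see the two structures and the bonds that change, and you can see the same. It could not see a single length, bond order or energy from the calculation. Here is the step as drawn: `N#Cc1ccc([N:4]=[N+:5]=[N-:9])cc1.O=[N+]([O-])[C:3]1=[CH:7]CCC1>>N#Cc1ccc([N:4]2[N:5]=[N:9][C@:3]3([N+](=O)[O-])CCC[C@H:7]23)cc1`.

As drawn, from left to right, this step is a 1,3-dipolar cycloaddition of an azide to an alkene.

Partner A is `N#Cc1ccc([N:4]=[N+:5]=[N-:9])cc1`, which bears N4, N5 and N9, and partner B is `O=[N+]([O-])[C:3]1=[CH:7]CCC1`, which bears C3 and C7.

What can you read off the drawing? On partner B, C3 carries the nitro group and C7 carries a hydrogen, and the two share the double bond of the ring. On partner A, N4 carries the aryl ring with its cyano group in the para position, N5 stands in the middle of the chain and N9 is the terminal nitrogen. Two bonds form, N4-C7 and N9-C3. As drawn, C7-C3 and N4-N5 drop to single bonds, and a new ring closes through N4, N5, N9, C3 and C7.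

Now follow the forecaster. The forecaster reasoned that the nitro group polarized the alkene. It mistakenly thought C3 would be the electron-poor carbon and C7 the one with the greater electron density, though the nitro group in fact makes the far carbon, C7, the electron-poor, electrophilic one. On that mistaken premise, the forecaster expected the terminal nitrogen N9 to attack C3 as a nucleophile. It therefore expected N9-C3 to be the more advanced bond and the shorter one. The forecaster reasoned that N4 bore an electron-withdrawing aryl ring and, by the same mistake, that C7 was the less electrophilic carbon, so it expected N4-C7 to stay longer. The forecaster also expected an exothermic step, and it thought this should place the transition state before the central region of the path. Both forming bonds should still be long there, and the azide should be only partly bent. For the height of the barrier it assumed activation by the nitro group. The forecaster judged that the substitution at C3 should push the barrier up somewhat.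

Now open the calculation and go to the saddle point. The optimised structure has a single imaginary frequency of 367i cm-1. The path has a single stage. Along the path N4-C7 and N9-C3 change together.

How long are the forming bonds at that point? Start with the carbon that carries the hydrogen. The saddle point has N4-C7 at 2.11 Å at the transition state. The forecast of 2.32 Å for N4-C7 was 0.21 Å too long. At the other end of the path you find N4-C7 at 1.47 Å at the product end of the path.

Now turn to the carbon with the nitro group. The optimised geometry has N9-C3 at 2.19 Å at the transition state. The forecast of 2.05 Å for N9-C3 was 0.14 Å too short, which counts as a hit. Then comes N9-C3 at 1.48 Å at the product end of the path. Side by side, N4-C7 at the transition state, 2.11 Å, is shorter than N9-C3, 2.19 Å. The forecast that N9-C3 would be the shorter bond does not hold.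

You need a second measure here. By bond order is meant the Wiberg bond order in the IAO basis, by charge the IAO charge, at B3LYP-D3(BJ)/def2-SVP. How far have the two new bonds come at the saddle point? The bond order of N4-C7 at the transition state, 0.34, and that of N9-C3, 0.31, are about the same. Put as progress, N4-C7 stands at 36% of its change in bond order at the transition state, and N9-C3 stands at 32% of its change in bond order. The two forming bonds have made 34% of their change in bond order on average. At the transition state, N4-C7 and N9-C3 are about equally far along. Where on the path does that leave the saddle point? The blind forecast that the transition state would be early holds: this is an early transition state.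

What about the bonds already present in the reactants? The saddle point carries a C7-C3 bond order of 1.44 at the transition state and an N5-N9 bond order of 2.14. And what does the motion across the saddle look like? N4-C7 makes up 38% of the stretching of the two forming bonds in the imaginary mode, and N9-C3 makes up 62% of the stretching of the two forming bonds in the imaginary mode.

Now the energies. Here the level is ωB97M-V/def2-TZVP//B3LYP-D3(BJ)/def2-SVP in the gas phase, energies are told in electronic energy and a barrier is measured from the separated molecules, save where something else is named. Which pair of frontier orbitals lies closer? The gap from the HOMO of partner B to the LUMO of partner A at B3LYP-D3(BJ)/def2-SVP, 5.6 eV, is larger than the gap from the HOMO of partner A to the LUMO of partner B at B3LYP-D3(BJ)/def2-SVP, 4.5 eV. What does it cost to bring the partners into shape? The electronic distortion energy of partner B at B3LYP-D3(BJ)/def2-SVP in the gas phase, 7.4 kcal/mol, is smaller than that of partner A, 19.9 kcal/mol. What comes back once they meet? The calculation puts there an electronic interaction energy of -17.1 kcal/mol between the two distorted partners at the transition state at B3LYP-D3(BJ)/def2-SVP in the gas phase. For the whole step you get a -33.6 kcal/mol reaction energy at ωB97M-V/def2-TZVP//B3LYP-D3(BJ)/def2-SVP in the gas phase, in electronic energy, between the separate, relaxed molecules of the two sides.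

How high is the barrier? One set of structures, the saddle point and the minima on both sides as optimised at B3LYP-D3(BJ)/def2-SVP, gives a barrier in electronic energy above the separated molecules in the gas phase of 10.3 kcal/mol at B3LYP-D3(BJ)/def2-SVP, 14.3 kcal/mol at B3LYP-D3(BJ)/def2-TZVP, 18.5 kcal/mol at M06-2X/def2-TZVP, 14.8 kcal/mol at ωB97X-D/6-311+G(d,p) and 15.6 kcal/mol at ωB97M-V/def2-TZVP. The blind forecast of 17.0 kcal/mol for the barrier in electronic energy above the separated molecules at ωB97M-V/def2-TZVP//B3LYP-D3(BJ)/def2-SVP in the gas phase was 1.4 kcal/mol too high, which counts as a hit.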